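Notes on one ring closure. The forecaster could see the structures, the bonds that change, the level, the medium and what was asked; it could see no number of the calculation. The step as drawn: `O(c1cc(CN2CCC(NC(=O)[C@]3(c4ccccc4)CC[N:3](C3)CCC[CH2:7][Br:5])CC2)ccc1)c1c(cccc1)Cl>>C1[C@](c2ccccc2)(C[N+:3]2(C1)[CH2:7]CCC2)C(NC1CCN(CC1)Cc1cc(ccc1)Oc1c(cccc1)Cl)=O.[Br-:5]`. The drawing shows a ring closure in which an amine displaces bromide from its own chain. N3 is a ring nitrogen of the reactant, bonded to a chain of four carbons whose terminal carbon C7 bears Br5. N3-C7 forms and C7-Br5 breaks. In the product N3 carries a formal positive charge and bromide stands apart as an anion. The product holds one new five-membered ring. The rest of the molecule, with its amide group, phenyl group and chlorine-bearing diaryl ether, is the same on both sides.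

The forecaster reasoned that two neutral centres become a cation and an anion here, and that this should be costly in the gas phase. It expected a late transition state, with substantial charge on bromine and the carbon-bromine bond well stretched. The forecaster judged that a trialkyl amine nucleophile and polarization of the large molecule would offset part of the cost. It assumed that the primary reacting carbon would spare the attack any severe hindrance. It reasoned that a ring closure should need an energy near the low end of what the corresponding bimolecular reaction would need. The forecaster concluded with one figure for the barrier. It pictured the forming nitrogen-carbon bond as longer than its final value at the saddle point.

On to the calculation. Behind both geometries and energies stands a neural network potential, OrbMol v2. Gas-phase electronic energy is meant, measured from the minimum at the start of the path. Height next: this ring closure has a barrier that comes to 19.4 kcal/mol. The blind guess of 25.0 kcal/mol for the barrier lay 5.6 kcal/mol too high. The step as a whole comes with a reaction energy of -9.1 kcal/mol between the two end minima, where the products stay together as an ion pair. The barrier comes from a single initial conformer.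

Now the bonds themselves. Wiberg bond orders stem from GFN2-xTB. The two changing bonds appear with N3-C7 with a bond order of 0.31 in the transition state and C7-Br5 with a bond order of 0.57. By these bond orders, the transition state lies earlier than the forecaster expected. For the breaking bond the optimised structures give C7-Br5 of length 1.96 Å at the reactant end and C7-Br5 measuring 2.48 Å in the transition structure. The guess of 2.55 Å for C7-Br5 turned out 0.07 Å too long. The forming bond has N3-C7 of length 1.51 Å at the end of the path and N3-C7 measuring 2.06 Å in the transition state. The guess of 2.05 Å for N3-C7 turned out 0.01 Å too short. The potential approximates ωB97M-V/def2-TZVPD.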